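Look at the groups first. In `c1ccc([CH:1]=[N+:5]=[N-:7])cc1`, C1 carries a phenyl ring and one hydrogen and is bonded to N5, and N5 is bonded to the terminal N7. In `c1coc(C[C:9]#[CH:8])n1`, the triple bond joins C8, which carries a hydrogen, to C9, which carries a methylene group, and that methylene group leads on to an oxazole ring.

What do the two make together? Here is the whole step: `c1ccc([CH:1]=[N+:5]=[N-:7])cc1.c1coc(C[C:9]#[CH:8])n1>>c1ccc([C@H:1]2[N:5]=[N:7][C:9](Cc3ncco3)=[CH:8]2)cc1`. As drawn, from left to right, this step is a 1,3-dipolar cycloaddition of a diazo compound to an alkyne. Which bonds are new? C1-C8 forms and N7-C9 forms, and you can trace a five-membered ring in the product through C1, N5, N7, C9 and C8. What happens to the bonds already there? C1-N5 drops to a single bond, and C8-C9, drawn triple on the left, is drawn double on the right.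

Where do the structures come from? The saddle point and the minima on both sides were optimised at B3LYP-D3(BJ)/def2-SVP, and at the saddle point the reacting atoms form a ring of five atoms. Each other level you meet today is a single point on those structures. Two questions stay open. How high is the barrier at each level, and how far does its number differ from that of the geometry's own level? And what becomes of the reaction energy?

Start with the geometry's own level. Energies are given in electronic energy at B3LYP-D3(BJ)/def2-SVP in the gas phase and a barrier is counted from the separated molecules, unless something else is named. On these structures the calculation gives a barrier of 12.3 kcal/mol at B3LYP-D3(BJ)/def2-SVP in the gas phase, in electronic energy, above the separated molecules. For the step as a whole you get a reaction energy of -50.9 kcal/mol at B3LYP-D3(BJ)/def2-SVP in the gas phase, in electronic energy, between the separate, relaxed molecules of the two sides.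

Now take the next level, which keeps the basis set and changes the functional. What does the saddle point give there? You find a barrier of 15.4 kcal/mol at ωB97X-D/def2-SVP//B3LYP-D3(BJ)/def2-SVP in the gas phase, in electronic energy, above the separated molecules. The step as a whole comes out with a reaction energy of -57.4 kcal/mol at ωB97X-D/def2-SVP//B3LYP-D3(BJ)/def2-SVP in the gas phase, in electronic energy, between the separate, relaxed molecules of the two sides. And the shift? With B3LYP-D3(BJ)/def2-SVP as the reference, ωB97X-D/def2-SVP//B3LYP-D3(BJ)/def2-SVP gives a barrier, counted from the separated molecules, that is 3.1 kcal/mol higher, in electronic energy in the gas phase.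

One more change, this time in the basis set, with the functional kept. The saddle point now shows a barrier of 17.8 kcal/mol at ωB97X-D/def2-TZVP//B3LYP-D3(BJ)/def2-SVP in the gas phase, in electronic energy, above the separated molecules. For the two sides you have a reaction energy of -53.0 kcal/mol at ωB97X-D/def2-TZVP//B3LYP-D3(BJ)/def2-SVP in the gas phase, in electronic energy, between the separate, relaxed molecules of the two sides. And the shift against the geometry's own level? With B3LYP-D3(BJ)/def2-SVP as the reference, ωB97X-D/def2-TZVP//B3LYP-D3(BJ)/def2-SVP gives a barrier, counted from the separated molecules, that is 5.5 kcal/mol higher, in electronic energy in the gas phase.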